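Which bonds change, and between which labelled atoms, in the step `C1CC1[C:4]([O:9][CH2:7][CH:1]=[CH2:2])=[S:8]>>C1CC1[C:4](=[O:9])[S:8][CH2:2][CH:1]=[CH2:7]`? As drawn, from left to right, this step is a [3,3] rearrangement of an O-allylic thiono compound to the S-allylic thiolo compound, drawn as one step. C4 carries a cyclopropane ring, a double bond to S8 and a single bond to O9. O9 bears an allyl group through its methylene carbon C7; C7 is joined to C1, which bears one hydrogen, and C1 is double-bonded to the terminal methylene carbon C2. The new bond S8-C2 forms and O9-C7 breaks. C4-O9 rises to a double bond and S8-C4 drops to a single bond. C7-C1 rises to a double bond and C1-C2 drops to a single bond. The product is an allyl thiol ester, with S8 on C2 and C7 as the terminal methylene carbon. At the saddle point the reacting atoms form a ring of six atoms, a chair. Every structure stays as optimised in the gas phase; a solvent model changes the energy alone; each barrier stands above the reactant at its lowest located minimum; the barriers told here are electronic energies, all at B3LYP-D3(BJ)/def2-SVP. The barrier of this step is 30.1 kcal/mol in the gas phase, 27.6 kcal/mol in a conductor-like polarizable continuum model of acetonitrile; the shift with the change of medium is -2.5 kcal/mol. Among the steps counted for the class, 367 in all, the same change of medium shifts the barrier by -1.6 kcal/mol in the median, and by -2.5 kcal/mol to -0.5 kcal/mol in eight of ten; this step belongs to those counted and lies at the lower edge of that span. If a further step of this class is in question, the estimate of the barrier in the conductor-like model of acetonitrile is the value in the gas phase less 1.6 kcal/mol, in most cases within 1.1 kcal/mol, the farthest that the span runs from its median; the margin is on the shift alone, not on how true the continuum model is; with 1.1 kcal/mol of margin on 1.6 kcal/mol, eight cases of ten share the sign of the shift, while its size runs from -2.5 kcal/mol to -0.5 kcal/mol. Taking this step as the case, 30.1 kcal/mol less 1.6 kcal/mol is 28.5 kcal/mol; the calculation in the conductor-like model of acetonitrile gives 27.6 kcal/mol; the two lie 0.9 kcal/mol apart, inside the margin; the barrier in the gas phase, left as it is, lies 2.5 kcal/mol from the value computed in the conductor-like model of acetonitrile.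

How often such an estimate holds was counted on some computed cases of the class; for further cases it may hold less often.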